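`C=[C:4]1O[C:1](C)=[C:6](C)[CH2:2]1`

Let us put the bonds on the board. One bond has to be made, C1-C4, and one bond has to be given up, C2-C4. Beside these, C2-C6 rises to a double bond and C1-C6 drops to a single bond. Here is the whole change with its labels: `C=[C:4]1O[C:1](C)=[C:6](C)[CH2:2]1>>C=[C:4]1O[C:1]1(C)[C:6](C)=[CH2:2]`.

We read the starting structure `C=[C:4]1O[C:1](C)=[C:6](C)[CH2:2]1` as drawn. It is a ring of five atoms: the oxygen, C1, C6, C2 and C4. C4 carries a methylene group outside the ring and is bonded to the oxygen and to C2. C1 is bonded to the oxygen too, carries a methyl group and is doubly bonded to C6, which has a methyl group of its own. C2 is the methylene link from C6 to C4.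

Now the product, `C=[C:4]1O[C:1]1(C)[C:6](C)=[CH2:2]`. The oxygen keeps both of its carbon neighbours, C1 and C4, and these two carbons are now bonded to each other, so a ring of three atoms stands where the ring of five stood. C4 keeps its methylene group outside the ring. C2 has let go of C4 and is the open end of a double bond to C6, and C6 hangs on C1 as a side chain. In effect C4 moves from one end of the chain C2, C6, C1 to the other end. The reacting atoms C1, C6, C2 and C4 form a ring of four atoms at the saddle point.

What do we want to know? How high is the barrier? Where on the path does the transition state lie? How do the lengths of C1-C4 and C2-C4 stand at the points we visit?

Two conventions go up on the board. For the energies, what follows is electronic energy at B3LYP-D3(BJ)/def2-SVP in the gas phase wherever nothing else is named, with each barrier counted from the minimum at the reactant end of the path. For the bonds, the bond orders are of Wiberg's kind, in the IAO basis.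

We start the walk near the reactant end, with our eyes on the two distances from C4, one to C1 and one to C2. 3% into the stretch of the path in which the bonds change, the electronic energy at B3LYP-D3(BJ)/def2-SVP in the gas phase stands at 43.0 kcal/mol above the minimum at the reactant end of the path; C1-C4 is 2.09 Å long (bond order 0.04), C2-C4 is 1.74 Å long (0.92).

Next we ask for each of the two bonds by itself where its change reaches the midpoint. In the calculation, C2-C4 is half changed at 51% of the stretch of the path in which the bonds change. For the other bond, C1-C4 is half changed at 56% of that stretch.

Where is the top? Along the computed path, the transition state comes at 59% of that stretch. As for its character, judged by how far the bond changes have come, the transition state is central. And the path runs in one stage.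

How high is it there? The path's own answer is a barrier in electronic energy above the minimum at the reactant end of the path at B3LYP-D3(BJ)/def2-SVP in the gas phase that comes to 94.2 kcal/mol. A single-point energy on the same geometries gives a barrier in electronic energy above the minimum at the reactant end of the path at ωB97M-V/def2-TZVP//B3LYP-D3(BJ)/def2-SVP in the gas phase that comes to 94.6 kcal/mol.

We go on past the top and look once again at C4 and its two partners, now on the product side. 76% into the stretch of the path in which the bonds change, the electronic energy at B3LYP-D3(BJ)/def2-SVP in the gas phase stands at 86.4 kcal/mol above the minimum at the reactant end of the path; C1-C4 is 1.69 Å long (bond order 0.77), C2-C4 is 2.31 Å long (0.16).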